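`Cl/[CH:3]=[CH:2]/[CH:4]=[CH:1]/CCC[CH:8]=[CH2:6]`

Two bonds have to be made, C1-C8 and C3-C6, in the reaction `Cl/[CH:3]=[CH:2]/[CH:4]=[CH:1]/CCC[CH:8]=[CH2:6]>>Cl[C@H:3]1[CH2:6][C@H:8]2CCC[C@H:1]2[CH:4]=[CH:2]1`. No two atoms lose their bond outright; instead, C1-C4 drops to a single bond, C2-C3 drops to a single bond and C8-C6 drops to a single bond, while C4-C2 rises to a double bond. The chlorine stays on C3. In the product, a five-membered ring holds C1, C8 and the three methylene groups of the chain, and a six-membered ring holds C1, C4, C2, C3, C6 and C8.

As drawn, from left to right, this step is an intramolecular Diels-Alder reaction.

Which level of theory locates this step? The saddle point and the minima on both sides were optimised at B3LYP-D3(BJ)/def2-SVP in gas phase, and the ring fusion at the saddle point is cis. Every other level named below is a single point on those geometries. That leaves three open questions: what does each change of level do to the barrier, how high is the barrier at each level, and what reaction energy does each level give?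

Unless something else is named, barriers are counted from the reactant at its lowest located minimum and given in electronic energy, in the gas phase, at B3LYP-D3(BJ)/def2-SVP.

What does a change of level do to the barrier? Two of the other levels share one functional and differ in basis set. Going from B3LYP-D3(BJ)/def2-SVP to M06-2X/6-31G(d)//B3LYP-D3(BJ)/def2-SVP, in electronic energy in the gas phase, raises the barrier, counted from the reactant at its lowest located minimum, by 1.9 kcal/mol. With the second basis set of that pair, going from B3LYP-D3(BJ)/def2-SVP to M06-2X/6-311+G(d,p)//B3LYP-D3(BJ)/def2-SVP, in electronic energy in the gas phase, raises the barrier, counted from the reactant at its lowest located minimum, by 2.8 kcal/mol.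

The two remaining levels share another functional and again differ in basis set. Going from B3LYP-D3(BJ)/def2-SVP to PBE0-D3(BJ)/def2-SVP//B3LYP-D3(BJ)/def2-SVP, in electronic energy in the gas phase, lowers the barrier, counted from the reactant at its lowest located minimum, by 2.2 kcal/mol. For the last of the four, going from B3LYP-D3(BJ)/def2-SVP to PBE0-D3(BJ)/def2-TZVP//B3LYP-D3(BJ)/def2-SVP, in electronic energy in the gas phase, moves the barrier, counted from the reactant at its lowest located minimum, by 0.2 kcal/mol: the two values count as about the same.

How high, then, is the barrier itself at each level? The starting point is the level of the optimisation, where the step has a barrier that comes to 21.7 kcal/mol in electronic energy above the reactant at its lowest located minimum at B3LYP-D3(BJ)/def2-SVP in the gas phase. Next comes a barrier that comes to 23.6 kcal/mol in electronic energy above the reactant at its lowest located minimum at M06-2X/6-31G(d)//B3LYP-D3(BJ)/def2-SVP in the gas phase. The second basis set of that pair gives a barrier that comes to 24.5 kcal/mol in electronic energy above the reactant at its lowest located minimum at M06-2X/6-311+G(d,p)//B3LYP-D3(BJ)/def2-SVP in the gas phase. Turning to the other functional, the step shows a barrier that comes to 19.5 kcal/mol in electronic energy above the reactant at its lowest located minimum at PBE0-D3(BJ)/def2-SVP//B3LYP-D3(BJ)/def2-SVP in the gas phase. The last single point yields a barrier that comes to 21.5 kcal/mol in electronic energy above the reactant at its lowest located minimum at PBE0-D3(BJ)/def2-TZVP//B3LYP-D3(BJ)/def2-SVP in the gas phase.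

What remains is the whole step, from the open chain to the two rings. Its starting value is a reaction energy that comes to -35.2 kcal/mol in electronic energy between the reactant and the product, each at its lowest located minimum at B3LYP-D3(BJ)/def2-SVP in the gas phase. In the same order of levels, next stands a reaction energy that comes to -41.5 kcal/mol in electronic energy between the reactant and the product, each at its lowest located minimum at M06-2X/6-31G(d)//B3LYP-D3(BJ)/def2-SVP in the gas phase. Then the step has a reaction energy that comes to -38.4 kcal/mol in electronic energy between the reactant and the product, each at its lowest located minimum at M06-2X/6-311+G(d,p)//B3LYP-D3(BJ)/def2-SVP in the gas phase. The other functional brings a reaction energy that comes to -45.1 kcal/mol in electronic energy between the reactant and the product, each at its lowest located minimum at PBE0-D3(BJ)/def2-SVP//B3LYP-D3(BJ)/def2-SVP in the gas phase. The final entry is a reaction energy that comes to -40.6 kcal/mol in electronic energy between the reactant and the product, each at its lowest located minimum at PBE0-D3(BJ)/def2-TZVP//B3LYP-D3(BJ)/def2-SVP in the gas phase.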